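What has to happen to the bonds in this step, `COB(OC)[C:6]1=[CH:5][C@@H:4]2[CH:3]=[C:2](C)[C@H:7]1[O:8][C:1]2=O>>COB(OC)[c:6]1[cH:7][c:2](C)[cH:3][cH:4][cH:5]1.O=[C:1]=[O:8]`, and how high is its barrier?

Begin with the bonds: between atoms that were apart none has to be made, and two have to break, C4-C1 and C7-O8.

The step drawn here, read from left to right, is a retro-Diels-Alder loss of carbon dioxide from the bicyclic adduct of a 2-pyrone and an alkyne.

Now read the reactant. It has a six-membered carbon ring, C2, C3, C4, C5, C6 and C7, with two double bonds, C3-C2 and C5-C6. C4 and C7 are the bridgeheads, and each bears one hydrogen. A lactone bridge of two atoms spans them: C4 carries the carbonyl carbon C1, C7 carries the ring oxygen O8, and O8 is joined to C1. On the ring, C2 bears a methyl group, and C3 and C5 bear one hydrogen each. C6, the neighbour of C7, bears a dimethoxyboryl group, with boron on carbon and two methoxy groups on boron.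

The bridge atoms C1 and O8, with the carbonyl oxygen, make up carbon dioxide, and O8-C1 rises to a double bond. What is new in the other product is a benzene ring over C2 to C7: C4 and C7 each bear their hydrogen and two ring neighbours, and the methyl group on C2 and the boron group on C6 stand meta to each other, with C7 between them.

The two barriers are taken from the reactant at its lowest located minimum; one level serves throughout, B3LYP-D3(BJ)/def2-SVP in the gas phase, for geometries and harmonic frequencies too; in this class one molecule passes through the saddle point.

To the electronic barrier is added the change in zero-point energy, the energy that a molecule's vibrations keep even at absolute zero.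

In electronic energy the barrier is 15.9 kcal/mol, with zero-point energy 14.1 kcal/mol: this step's correction comes to -1.8 kcal/mol.

Over 356 counted steps of the class: a median correction of -1.7 kcal/mol, -1.9 kcal/mol to -1.5 kcal/mol for four in five; this step's correction lies inside that range.

An estimate for a further step of the class: its electronic barrier with 1.7 kcal/mol taken off, give or take 0.2 kcal/mol; at least four counted steps in five bear that out.

Checked on this step itself: 14.2 kcal/mol from the rule, 14.1 kcal/mol from the calculation, a distance of 0.1 kcal/mol, inside the margin.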